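I begin with what the forecaster could see. It had the structures, the bonds that change, the level and the medium. It had no number of the calculation. The reaction as drawn is `c12oc(=O)c(c(c2cc(OC)cc1)N[c:4]1cc2c([cH:6][cH:8]1)OCO2)C(C(F)(F)F)=O.F[C:7](F)F>>O=C(c1c(c2cc(OC)ccc2oc1=O)N[C:4]1C=C2OCOC2=[CH:6][C@H:8]1[C:7](F)(F)F)C(F)(F)F`. The drawing shows an attack of a small carbon radical on a carbon of a six-membered aromatic ring. C7 of the trifluoromethyl radical forms a new bond to the ring carbon C8. C8 has C4 and C6 as its ring neighbours. C4 bears the nitrogen.

Now the reasoning, one step at a time. The forecaster reasoned that the radical was strongly electrophilic. It should therefore add readily to an electron-rich ring. The forecaster argued that C8 was well suited to the attack because it lay ortho to the nitrogen and para to one oxygen of the dioxole ring. Both donors should feed electron density to that carbon. The forecaster expected the new carbon-carbon bond to more than repay what the ring gave up. The step should therefore be clearly exothermic. The forecaster reasoned that this ring should lower the barrier that plain benzene would show. Polar charge transfer from the ring to the radical should help in the same direction. The forecaster expected the saddle point to lie above the entrance level all the same. A step of that kind should have an early transition state. The forecaster expected the forming C8-C7 bond to be long there.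

I turn to the energies: gas-phase electronic energy is meant, measured from the isolated molecules. OrbMol v2 (a neural network potential) provided energies and coordinates. I commit to the height of the step. The computation gives a barrier of 2.1 kcal/mol, and the blind guess of 2.0 kcal/mol for the barrier was 0.1 kcal/mol too low. Next comes a -26.9 kcal/mol reaction energy, between the isolated, relaxed molecules of both sides. The barrier is that of one starting conformer.

Now I look at the two ring bonds at C8. I read a C4-C8 distance of 1.38 Å in the path's first minimum, a C4-C8 distance of 1.41 Å at the transition state and a C4-C8 distance of 1.51 Å at the end of the path. Beside these I put a C8-C6 distance of 1.40 Å at the start of the path, a C8-C6 distance of 1.42 Å at the saddle point and a C8-C6 distance of 1.51 Å at the product end of the path.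

Then the new bond. I note C8-C7 at 1.54 Å at the path's product end. Against it I set a C8-C7 distance of 2.29 Å at the saddle, and the forecast of 2.40 Å for C8-C7 was 0.11 Å too long. The potential mimics ωB97M-V/def2-TZVPD. One shift fitted to DFT on related steps raised the energy of the separated reactants by four tenths of a kcal/mol.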